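`O=[S@@:3](c1ccccc1Cl)[O:8][CH2:2][C:6](Cl)=[CH2:7]`

A: Take the ring of five reacting atoms at the saddle point, S3, O8, C2, C6 and C7, in `O=[S@@:3](c1ccccc1Cl)[O:8][CH2:2][C:6](Cl)=[CH2:7]>>O=[S:3](c1ccccc1Cl)([CH2:7][C:6](Cl)=[CH2:2])=[O:8]`. The step drawn here, read from left to right, is a [2,3] rearrangement of an allyl sulfinate to an allyl sulfone.

B: Which bonds change around that ring?

A: C7-S3 forms and C2-O8 breaks. C6-C2 rises to a double bond, C7-C6 drops to a single bond, and O8-S3 rises to a double bond. The chlorine on C6 and the chlorinated benzene ring on sulfur stay bonded as drawn on both sides.

B: Where were the geometries found?

A: The saddle point and the minima on both sides were optimised at B3LYP-D3(BJ)/def2-SVP, and every other level is a single point on those geometries.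

B: Then the open questions are plain. How high is the barrier at the geometry's own level? What does each other level give for this one saddle point? How far does each number stand from the first? And which sign does the reaction energy take at each level?

A: For the energies, unless the sentence names something else, read every energy as electronic energy at B3LYP-D3(BJ)/def2-SVP in the gas phase and every barrier as measured from the reactant at its lowest located minimum. The calculation gives a barrier that comes to 40.0 kcal/mol above the reactant at its lowest located minimum, in electronic energy at B3LYP-D3(BJ)/def2-SVP in the gas phase.

B: And the other levels, one after another?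

A: The first single point shows a barrier that comes to 36.7 kcal/mol above the reactant at its lowest located minimum, in electronic energy at B3LYP/6-31G(d)//B3LYP-D3(BJ)/def2-SVP in the gas phase. The second shows a barrier that comes to 34.2 kcal/mol above the reactant at its lowest located minimum, in electronic energy at PBE0-D3(BJ)/def2-TZVP//B3LYP-D3(BJ)/def2-SVP in the gas phase. The third shows a barrier that comes to 39.3 kcal/mol above the reactant at its lowest located minimum, in electronic energy at ωB97X-D/def2-TZVP//B3LYP-D3(BJ)/def2-SVP in the gas phase.

B: Now the reaction energies, in the same order.

A: The geometry's own level has a reaction energy of 7.0 kcal/mol between the reactant and the product, each at its lowest located minimum, in electronic energy at B3LYP-D3(BJ)/def2-SVP in the gas phase. The first single point shows a reaction energy of 4.4 kcal/mol between the reactant and the product, each at its lowest located minimum, in electronic energy at B3LYP/6-31G(d)//B3LYP-D3(BJ)/def2-SVP in the gas phase. The second shows a reaction energy of -10.3 kcal/mol between the reactant and the product, each at its lowest located minimum, in electronic energy at PBE0-D3(BJ)/def2-TZVP//B3LYP-D3(BJ)/def2-SVP in the gas phase. The third shows a reaction energy of -8.5 kcal/mol between the reactant and the product, each at its lowest located minimum, in electronic energy at ωB97X-D/def2-TZVP//B3LYP-D3(BJ)/def2-SVP in the gas phase.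

B: Back to the barrier. How far does the first single point stand from the geometry's own level?

A: Set against B3LYP-D3(BJ)/def2-SVP, B3LYP/6-31G(d)//B3LYP-D3(BJ)/def2-SVP lowers the barrier, counted from the reactant at its lowest located minimum, by 3.3 kcal/mol; both barriers are in electronic energy in the gas phase.

B: And the second?

A: Set against B3LYP-D3(BJ)/def2-SVP, PBE0-D3(BJ)/def2-TZVP//B3LYP-D3(BJ)/def2-SVP lowers the barrier, counted from the reactant at its lowest located minimum, by 5.8 kcal/mol; both barriers are in electronic energy in the gas phase.

B: And the third?

A: Set against B3LYP-D3(BJ)/def2-SVP, ωB97X-D/def2-TZVP//B3LYP-D3(BJ)/def2-SVP moves the barrier, counted from the reactant at its lowest located minimum, by 0.7 kcal/mol: the two values count as about the same; both barriers are in electronic energy in the gas phase.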